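A: Which bonds are made and which are broken in `CC(=O)N(C)[C:4]1=[CH:9][C@@H:3](C)[N:8]=[N:2][CH2:1]1>>CC(=O)N(C)[C:4](/[CH:9]=[CH:3]/C)=[CH2:1].[N:8]#[N:2]`?

B: As drawn, from left to right, this step is a retro-Diels-Alder loss of dinitrogen from a 3,6-dihydropyridazine to a diene. C3-N8 and C1-N2 are the two bonds that break, each a single bond from a carbon to a ring nitrogen. The step joins no two atoms that start unbonded. The reactant, `CC(=O)N(C)[C:4]1=[CH:9][C@@H:3](C)[N:8]=[N:2][CH2:1]1`, is a six-membered ring running C1, N2, N8, C3, C9, C4 and back to C1, with double bonds at N2-N8 and C9-C4. N2-N8 rises to a triple bond, and these two nitrogens leave as dinitrogen, `N#N`. C3-C9 rises to a double bond, C4-C1 rises to a double bond, and C9-C4 drops to a single bond. The remaining fragment is the open-chain diene `[CH2:1]=[C:4](/[CH:9]=[CH:3]/C)N(C)C(C)=O`, with its carbons in the order C1, C4, C9, C3. C1 is a methylene carbon, and C9 bears one hydrogen. C4 bears a nitrogen that carries a methyl group and an acetyl group. C3 bears a methyl group and a hydrogen; it is a stereocentre in the reactant, and the diene is drawn trans at C3-C9.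

Every barrier is taken from the reactant at its lowest located minimum; the structures are the gas-phase ones throughout, and a solvent model is laid on them in single-point calculations; every barrier here is an electronic energy at B3LYP-D3(BJ)/def2-SVP. This step's barrier is 8.4 kcal/mol in the gas phase and 10.2 kcal/mol in a conductor-like polarizable continuum model of acetonitrile, and the shift is +1.8 kcal/mol. With 345 steps of this class counted, the shifts centre on a median of +1.9 kcal/mol, with eight of ten inside +0.8 kcal/mol to +2.3 kcal/mol; this step belongs to those counted and lies within that span. Turning to a further step of this class, to get the barrier in the conductor-like model of acetonitrile, add 1.9 kcal/mol to the one in the gas phase, the margin being 1.1 kcal/mol, the span's greatest distance from the median; the margin is as wide as the shift scatters in the class and says nothing of a model's accuracy; more than half of the median shift is margin here (1.1 kcal/mol of 1.9 kcal/mol): the direction carries to a further step, the size much less so. Worked through for this step, 8.4 kcal/mol plus 1.9 kcal/mol equals 10.3 kcal/mol; the barrier computed in the conductor-like model of acetonitrile is 10.2 kcal/mol, so that 0.1 kcal/mol lies between the two, inside the margin; the barrier in the gas phase, left as it is, lies 1.8 kcal/mol from the value computed in the conductor-like model of acetonitrile.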